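`C[S:6]Cc1ccoc1.CCC[CH2:2][Cl:8]`

What happens when this sulfide meets this alkyl chloride, and how high is the way across?

Good question, so let us begin with what the drawing itself tells us. Look first at the atoms that react. S6 carries a methyl group on one side and a methylene group on the other, and that methylene group leads to a furan ring. C2 is the end carbon of a straight chain, and it carries Cl8 and two hydrogens. S6 and C2 bear no formal charge on the left of the drawing. On the right, S6 has a positive charge and Cl8 stands alone as a negative ion. Written out, the step is `C[S:6]Cc1ccoc1.CCC[CH2:2][Cl:8]>>CCC[CH2:2][S@@+:6](C)Cc1ccoc1.[Cl-:8]`. S6-C2 forms, and C2-Cl8 breaks. As drawn, from left to right, this step is a bimolecular alkylation of a sulfide by an alkyl halide to a sulfonium salt.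

What would one expect from these structures alone? The forecaster reasoned that S6 would attack C2 from the side opposite Cl8. It expected a single passage over one transition state, with no intermediate on the way. Two neutral partners should become an ion pair, and that change should place the transition state late, on the product side of the path. The forecaster argued that the leaving chloride would gather most of the separating charge. The breaking of C2-Cl8 should then run somewhat ahead of the forming of S6-C2. The furan ring should slightly weaken the sulfur as a nucleophile, and chloride should be only a moderate leaving group. The forecaster inferred a figure for the barrier from these points.

Now to the calculation. What follows is electronic energy at B3LYP-D3(BJ)/ma-def2-SVP (with p functions on hydrogen) in a conductor-like polarizable continuum model of acetonitrile wherever nothing else is named, with each barrier counted from the complex of the two partners; the geometries were optimised in that medium too. Charges are IAO charges and bond orders are Wiberg bond orders in the IAO basis. The blind forecast that the path would run in one stage holds: the path has a single stage.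

Let us walk along that path from the reactant end, with an eye on C2. For the two bonds at C2, at 23% of the stretch of the path in which the bonds change the electronic energy at B3LYP-D3(BJ)/ma-def2-SVP (with p functions on hydrogen) in a conductor-like polarizable continuum model of acetonitrile is 13.8 kcal/mol above the complex of the two partners, with S6-C2 at 2.77 Å (bond order 0.13), C2-Cl8 at 2.17 Å (0.70).

Where does the transition state lie? The transition state comes at 46% of the stretch of the path in which the bonds change. The blind forecast that the transition state would be late does not hold: the two forming and breaking bonds have made 47% of their change in bond order at the transition state, on average: by that measure (under 40% early, over 60% late) it is central; where it lies on the way, in per cent of the stretch, is another measure.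

How high is that transition state? The calculation gives a barrier in electronic energy above the complex of the two partners at ωB97M-V/def2-TZVP//B3LYP-D3(BJ)/ma-def2-SVP (with p functions on hydrogen) in a conductor-like polarizable continuum model of acetonitrile that comes to 25.5 kcal/mol. Beside it stands a barrier in electronic energy above the complex of the two partners at B3LYP-D3(BJ)/ma-def2-SVP (with p functions on hydrogen) in a conductor-like polarizable continuum model of acetonitrile that comes to 17.7 kcal/mol. The blind forecast of 28.0 kcal/mol for the barrier in electronic energy above the complex of the two partners at B3LYP-D3(BJ)/ma-def2-SVP (with p functions on hydrogen) in a conductor-like polarizable continuum model of acetonitrile came out 10.3 kcal/mol too high.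

Do C2-Cl8 and S6-C2 change together or one after the other? C2-Cl8 is half changed at 41% of the stretch of the path in which the bonds change, and S6-C2 is half changed at 56% of that stretch. On the sequence, the blind forecast that C2-Cl8 would change before S6-C2 along the path has the numbers leaning in its favour: they put C2-Cl8 ahead, though not by enough on every measure for a firm call.

Now look at S6-C2 and C2-Cl8 again. At 95% of the stretch of the path in which the bonds change the electronic energy at B3LYP-D3(BJ)/ma-def2-SVP (with p functions on hydrogen) in a conductor-like polarizable continuum model of acetonitrile is 3.4 kcal/mol above the complex of the two partners, with S6-C2 at 2.01 Å (bond order 0.86), C2-Cl8 at 2.91 Å (0.05). The point at 95% of that stretch is not the path's end: its energy stands 10.4 kcal/mol above the minimum at the product end of the path. The step has a reaction energy of -7.0 kcal/mol in electronic energy between the minima at the two ends of the path at B3LYP-D3(BJ)/ma-def2-SVP (with p functions on hydrogen) in a conductor-like polarizable continuum model of acetonitrile.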